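On seeing `ClC(Cl)(Cl)[C:5](=[NH:4])[O:3][CH2:7]/[CH:6]=[CH:1]/C1OCCO1>>ClC(Cl)(Cl)[C:5]([NH:4][C@H:1](C1OCCO1)[CH:6]=[CH2:7])=[O:3]`, the forecaster thought of the trichloromethyl group on C5.

As drawn, from left to right, this step is a [3,3]-sigmatropic rearrangement of an allylic imidate to an amide (the Overman type).

What do the drawn structures say? In the reactant, C5 carries the trichloromethyl group, is joined to N4 by a double bond and is joined to O3 by a single bond. O3 is bonded to C7, a methylene carbon, and C7 is bonded to C6. C6 is joined to C1 by a double bond, and C1 carries the dioxolane ring, which has five atoms. In the product, C1 holds N4, the dioxolane ring and C6, while C6 and C7 form a methylene end with a double bond. N4-C1 forms and O3-C7 breaks. C5-O3 rises to a double bond and N4-C5 drops to a single bond. C7-C6 rises to a double bond and C6-C1 drops to a single bond.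

What should the trichloromethyl group do to the climb? The forecaster reasoned that this group would pull electron density out of the imidate. That pull should make N4 a poorer nucleophile and O3 a better leaving group. The forecaster concluded that these two effects would largely offset one another. The dioxolane ring on C1 was thought to be mildly electron-withdrawing. The forecaster expected it to add slightly to the barrier. From this balance the forecaster inferred a single figure for the barrier.

What should the two partial bonds look like? The forecaster pictured both of them as long. The forecaster expected the forming N4-C1 and the breaking O3-C7 to reach about the same length at the transition state. The forecaster concluded that the transition state would be central in the sense of bond orders.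

How high is the climb? For this question and those behind it, energies are given in electronic energy at ωB97M-V/def2-TZVP//B3LYP-D3(BJ)/def2-SVP in the gas phase and a barrier is counted from the reactant at its lowest located minimum, unless something else is named. In the calculation, keeping the structures of the saddle point and of the minima on both sides as B3LYP-D3(BJ)/def2-SVP gave them, the barrier in electronic energy above the reactant at its lowest located minimum in the gas phase is 27.0 kcal/mol at B3LYP-D3(BJ)/def2-SVP, 30.2 kcal/mol at B3LYP/6-31G(d), 35.0 kcal/mol at M06-2X/def2-TZVP, 34.0 kcal/mol at ωB97X-D/def2-TZVP and 33.5 kcal/mol at ωB97M-V/def2-TZVP. The blind forecast of 27.0 kcal/mol for the barrier in electronic energy above the reactant at its lowest located minimum at ωB97M-V/def2-TZVP//B3LYP-D3(BJ)/def2-SVP in the gas phase was 6.5 kcal/mol too low.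

What does the step release between its two ends? The step comes with a -19.4 kcal/mol reaction energy in electronic energy between the reactant and the product, each at its lowest located minimum at ωB97M-V/def2-TZVP//B3LYP-D3(BJ)/def2-SVP in the gas phase.

How many stages does the route take? In the computed route, the path has a single stage. At the saddle point O3, C5, N4, C1, C6 and C7 form a ring of six atoms, and they lie roughly as in the chair form of cyclohexane.

Where does the forming bond stand? Its computed end point is an N4-C1 distance of 1.46 Å at the product end of the path. The saddle point itself has an N4-C1 distance of 2.22 Å at the transition state. The forecast of 2.12 Å for N4-C1 was 0.10 Å too short, which counts as a hit.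

And the breaking bond? Its starting point is an O3-C7 distance of 1.45 Å at the reactant end of the path. The optimised saddle point has an O3-C7 distance of 1.97 Å at the transition state. The forecast of 2.08 Å for O3-C7 was 0.11 Å too long, which counts as a hit.

How far have the bonds of the ring come? Charges are IAO charges and bond orders are Wiberg bond orders in the IAO basis, at B3LYP-D3(BJ)/def2-SVP. The two bonds drawn as forming and breaking carry a bond order of 0.28 for N4-C1 at the transition state and a bond order of 0.38 for O3-C7. Around C5 the computed structure has a bond order of 1.39 for C5-O3 and a bond order of 1.56 for N4-C5. Along the carbon chain stand a bond order of 1.41 for C7-C6 and a bond order of 1.50 for C6-C1.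

Set against the two ends of the path, N4-C1 has made 29% of its change in bond order, and O3-C7 has made 58% of its change in bond order. Put side by side, at the transition state, N4-C1 is less advanced than O3-C7. The computed structure has a synchronicity of 0.66 at the transition state. Over both bonds, the two forming and breaking bonds have made 43% of their change in bond order on average at the transition state. The blind forecast that the transition state would be central holds: the transition state is central.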